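In `c1nc(-n2nccc2)n[c:9]([O-:5])c1C(N[C@H](C)c1ccc(cc1)F)=O.[CH3:4][Cl:8]>>C[C@H](c1ccc(cc1)F)NC(c1cnc(n[c:9]1[O:5][CH3:4])-n1cccn1)=O.[Cl-:8]` the bond O5-C4 has to be made and the bond C4-Cl8 has to be broken. O5 is the oxygen with the formal negative charge, bonded to ring carbon C9 of the substrate; C4 is the carbon of the chloromethane, and Cl8 leaves as chloride. The drawing shows a displacement of halide from an alkyl halide by an aryloxide. A sceptic asks what a single figure for this step can mean. How high is the barrier? In which kind of energy is that height quoted? And from which zero is it counted? Each of these needs an answer before a number carries any meaning.

Throughout, the scale is gas-phase electronic energy, from the separate molecules, if nothing else is said. OrbMol v2 (a neural network potential) supplied the structures and energies. For the saddle point of this step the calculation gives a barrier of 14.1 kcal/mol above the separate molecules, in electronic energy. The barrier rests on a single starting conformer.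

Is bare electronic energy the height that matters? The next thing to know is how the soft vibrations are treated. The treatment of low modes after Grimme gives each vibration an entropy between that of a harmonic oscillator and that of a free rotor, closer to the rotor the softer the vibration, while zero-point energy and enthalpy stay harmonic. With that treatment the same saddle point stands at a barrier of 26.1 kcal/mol above the isolated molecules, in free energy (1 atm, 298 K, low modes treated after Grimme). Free energy instead of electronic energy lifts the barrier counted from the separated molecules by 12.0 kcal/mol.

What about the zero? Two molecules that react can be counted apart or as the pair they form, and any quoted barrier has to name which. Taken as a pair, the partners give a barrier of 22.2 kcal/mol above the partners' complex, in electronic energy. Counting from the complex of the two partners instead of the isolated molecules puts 8.1 kcal/mol on the electronic barrier. And what does free energy give for the pair? Here the calculation arrives at a barrier of 24.0 kcal/mol above the two partners' complex, in free energy. The potential was trained to match ωB97M-V/def2-TZVPD.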